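`C[C@H:7](c1ccoc1)[OH:3].COC[CH:5]=[O:8]`

Which groups sit at the reacting atoms? H7 and the hydroxyl group O3-H3 sit on C7, beside a methyl group and a furan ring. In the other molecule, C5 is a carbonyl carbon, double-bonded to O8, and it bears a methoxymethyl group. As drawn: `C[C@H:7](c1ccoc1)[OH:3].COC[CH:5]=[O:8]>>C[C:7](c1ccoc1)=[O:3].COC[CH2:5][OH:8]`

As drawn, from left to right, this step is an uncatalysed transfer of two hydrogens from an alcohol to a carbonyl group.

Which bonds must change? The new bonds are H7-C5 and H3-O8. H7-C7 breaks and O3-H3 breaks. C7-O3 rises to a double bond, and C5-O8 drops to a single bond.

What might one foresee from these structures? One would expect H7 to move as a hydride to C5 and H3 to move as a proton to O8, both through one transition state. The forecaster reasoned that a hydride crossing between two carbons would be costly with no metal or acid to polarize the carbonyl. The forecaster reasoned that H3-O8 would change before H7-C7, since the move of the light proton between two oxygens should cost little. It expected alkoxide-like character on O3 to push H7 across in a later phase. The path should then run in two stages through the single transition state, and that transition state should be central, roughly midway along the path.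

Now the calculation. For the numbers that come, unless something else is named, an energy here is an electronic energy at B3LYP-D3(BJ)/def2-SVP in the gas phase and a barrier is counted from the complex of the two partners. Likewise, by bond order is meant the Wiberg bond order in the IAO basis.

What do the four bonds at H7 and H3 look like on the climb? Look at H7-C5 and H3-O8 beside H7-C7 and O3-H3: at 26% of the stretch of the path in which the bonds change, the electronic energy at B3LYP-D3(BJ)/def2-SVP in the gas phase is 15.1 kcal/mol above the complex of the two partners, with H7-C5 at 1.65 Å (bond order 0.13), H3-O8 at 1.57 Å (0.13), H7-C7 at 1.12 Å (0.78), O3-H3 at 0.99 Å (0.74).

Where does the transition state lie? The transition state comes at 51% of the stretch of the path in which the bonds change. On its position, the blind forecast that the transition state would be central holds: judged by how far the bond changes have come at the transition state, 47% on average (under 40% early, over 60% late), the transition state is central; the per cent of the stretch says where it lies on the way, which is another measure.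

How high is the barrier? The calculation gives a 30.0 kcal/mol barrier at ωB97M-V/def2-TZVP//B3LYP-D3(BJ)/def2-SVP in the gas phase, in electronic energy, above the complex of the two partners. Next to it stands a 24.8 kcal/mol barrier at B3LYP-D3(BJ)/def2-SVP in the gas phase, in electronic energy, above the complex of the two partners. The blind forecast of 32.0 kcal/mol for the barrier in electronic energy above the complex of the two partners at B3LYP-D3(BJ)/def2-SVP in the gas phase turned out 7.2 kcal/mol too high.

How do the bonds at each hydrogen compare at that point? At the transition state, H7-C7 and H7-C5 are about equally far along, and H3-O8 and O3-H3 are about equally far along at the transition state.

Do the bonds change together or one after the other? Along the path H7-C7 and O3-H3 change together. The blind forecast that H3-O8 would change before H7-C7 along the path stays open: the calculation does not settle it. As for the shape of the path, the forecast that the path would run in two stages does not hold: the path has a single stage.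

What remains of H7-C7 and O3-H3 on the way down? Look at both bonds once more: at 97% of the stretch of the path in which the bonds change, the electronic energy at B3LYP-D3(BJ)/def2-SVP in the gas phase is 0.8 kcal/mol above the complex of the two partners, with H7-C5 at 1.10 Å (bond order 0.90), H3-O8 at 0.98 Å (0.77), H7-C7 at 2.02 Å (0.03), O3-H3 at 1.64 Å (0.11).

The path goes on beyond the point at 97% of that stretch: the energy there is still 7.6 kcal/mol above the minimum at the product end of the path. The step comes to a reaction energy of -6.8 kcal/mol at B3LYP-D3(BJ)/def2-SVP in the gas phase, in electronic energy, between the minima at the two ends of the path.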